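Let us put the step on the board and read what sits on the reacting atoms: `C[SiH:3](C)[CH2:6]/[CH:5]=[CH:2]/c1ccc(F)cc1>>C[SiH:3](C)[C@@H:2](c1ccc(F)cc1)[CH:5]=[CH2:6]`. On the left, Si3 carries two methyl groups and one hydrogen, and its fourth bond goes to C6, a methylene carbon. C6 is joined to C5, and C5 is joined by a double bond to C2. C2 carries a hydrogen and a phenyl ring with fluorine at the para position. On the right, the silicon with its two methyl groups and its hydrogen stands on C2, which keeps the ring and its hydrogen, and C6 is now a terminal methylene group doubly bonded to C5.

So we mark the changes on the drawing. Si3-C2 forms and Si3-C6 breaks. C6-C5 rises to a double bond, and C5-C2 drops to a single bond. The silicon has moved from one end of the three-carbon allyl unit to the other. The step drawn here, read from left to right, is a 1,3-silyl shift of an allylsilane. Both bonds drawn as forming or breaking meet at Si3, so that atom is the one we keep our eye on.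

Two conventions before we go on. Barriers are counted from the minimum at the reactant end of the path; unless something else is named they are given in electronic energy, in the gas phase, at B3LYP-D3(BJ)/def2-SVP. By bond order is meant the Wiberg bond order in the IAO basis.

We look at the distances from Si3 to C2 and to C6, and we find that at 26% of the stretch of the path in which the bonds change the electronic energy at B3LYP-D3(BJ)/def2-SVP in the gas phase is 38.0 kcal/mol above the minimum at the reactant end of the path, with Si3-C2 at 2.65 Å (bond order 0.06), Si3-C6 at 2.10 Å (0.57).

Do the two silicon-carbon bonds change together or one after the other? Along the path Si3-C2 lags behind Si3-C6. How far along the stretch does each reach its midpoint? Si3-C6 is half changed at 34% of the stretch of the path in which the bonds change, and Si3-C2 is half changed at 69% of that stretch. Along the path the bonds change in one stage.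

Where on this stretch does the saddle point stand? The transition state comes at 55% of the stretch of the path in which the bonds change. Judged by how far the bond changes have come, the transition state is central. Which of the two silicon-carbon bonds has come further there? At the transition state, Si3-C2 is less advanced than Si3-C6. How high is that saddle point? The climb to it comes out as a 48.3 kcal/mol barrier in electronic energy above the minimum at the reactant end of the path at B3LYP-D3(BJ)/def2-SVP in the gas phase. Beside it stands a 47.9 kcal/mol barrier in electronic energy above the minimum at the reactant end of the path at ωB97M-V/def2-TZVP//B3LYP-D3(BJ)/def2-SVP in the gas phase.

Now we return to Si3 and C2, and we see that at 74% of the stretch of the path in which the bonds change the electronic energy at B3LYP-D3(BJ)/def2-SVP in the gas phase is 43.0 kcal/mol above the minimum at the reactant end of the path, with Si3-C2 at 2.18 Å (bond order 0.49), Si3-C6 at 2.65 Å (0.07). The point at 74% of that stretch is not the path's end: its energy stands 37.3 kcal/mol above the minimum at the product end of the path. The calculation gives a 5.7 kcal/mol reaction energy in electronic energy between the minima at the two ends of the path at B3LYP-D3(BJ)/def2-SVP in the gas phase.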